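What sits on the reacting atoms in `CO[C@@H]1[C@@H](C=O)[C@H:3]2[N:1]=[N:5][C@@H:7]1[CH:6]=[N:9]2>>CO[C@@H]1[C@@H](C=O)[CH:3]=[N:9][CH:6]=[CH:7]1.[N:5]#[N:1]`? On the left, C3 and C7 are the bridgeheads of a bicycle with three bridges: the nitrogen pair N1 and N5, the imine unit C6 and N9, and two saturated carbons. The saturated carbon next to C7 bears the methoxy group, and the one next to C3 bears the aldehyde group. Neither group stands on a reacting atom.

Which bonds change? C7-N5 and N1-C3 break. N5-N1 rises to the triple bond of dinitrogen, C3-N9 rises to a double bond, N9-C6 drops to a single bond and C7-C6 rises to a double bond.

As drawn, from left to right, this step is a retro-Diels-Alder loss of dinitrogen from the bridged adduct of an azine and an alkene or allene.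

How high should the climb be? The forecaster reasoned that a triply bonded leaving molecule would ease the step. It expected the second unsaturated bridge to assist. The methoxy and aldehyde groups should alter the barrier only slightly.

How much should the step release? The forecaster reasoned that the energy would come from the dinitrogen and from the opened bicycle. It expected no extra drive from the remaining ring because its saturated carbons would interrupt conjugation.

How high is the saddle point? The setting, unless another is named: electronic energy, ωB97M-V/def2-TZVP//B3LYP-D3(BJ)/def2-SVP, the gas phase, with a barrier measured from the reactant at its lowest located minimum. The calculation finds a barrier that comes to 11.5 kcal/mol in electronic energy above the reactant at its lowest located minimum at ωB97M-V/def2-TZVP//B3LYP-D3(BJ)/def2-SVP in the gas phase. The blind forecast of 25.0 kcal/mol for the barrier in electronic energy above the reactant at its lowest located minimum at ωB97M-V/def2-TZVP//B3LYP-D3(BJ)/def2-SVP in the gas phase turned out 13.5 kcal/mol too high.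

From where is that count taken? The reactant's lowest minimum is one starting point, and the minimum at the reactant end of the path is a starting point of its own. The same saddle point has a barrier that comes to 10.9 kcal/mol in electronic energy above the minimum at the reactant end of the path at ωB97M-V/def2-TZVP//B3LYP-D3(BJ)/def2-SVP in the gas phase.

What does the level of theory change? One set of structures, the saddle point and the minima on both sides as optimised at B3LYP-D3(BJ)/def2-SVP, gives a barrier in electronic energy above the reactant at its lowest located minimum in the gas phase of 7.9 kcal/mol at B3LYP-D3(BJ)/def2-SVP, 10.6 kcal/mol at M06-2X/6-311+G(d,p), 11.4 kcal/mol at M06-2X/6-31G(d), 11.7 kcal/mol at ωB97X-D/def2-TZVP and 11.5 kcal/mol at ωB97M-V/def2-TZVP. Each shift can be read against the level that built the geometries. With B3LYP-D3(BJ)/def2-SVP as the reference, M06-2X/6-311+G(d,p)//B3LYP-D3(BJ)/def2-SVP gives a barrier, counted from the reactant at its lowest located minimum, that is 2.7 kcal/mol higher, in electronic energy in the gas phase. Likewise, with B3LYP-D3(BJ)/def2-SVP as the reference, M06-2X/6-31G(d)//B3LYP-D3(BJ)/def2-SVP gives a barrier, counted from the reactant at its lowest located minimum, that is 3.5 kcal/mol higher, in electronic energy in the gas phase. And with B3LYP-D3(BJ)/def2-SVP as the reference, ωB97X-D/def2-TZVP//B3LYP-D3(BJ)/def2-SVP gives a barrier, counted from the reactant at its lowest located minimum, that is 3.8 kcal/mol higher, in electronic energy in the gas phase.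

Where does the step lead? The path ends with a reaction energy that comes to -34.3 kcal/mol in electronic energy between the minima at the two ends of the path at ωB97M-V/def2-TZVP//B3LYP-D3(BJ)/def2-SVP in the gas phase. The path also carries a reaction energy that comes to -32.2 kcal/mol in electronic energy between the minima at the two ends of the path at B3LYP-D3(BJ)/def2-SVP in the gas phase. The separated molecules show a reaction energy that comes to -32.2 kcal/mol in electronic energy between the separate, relaxed molecules of the two sides at ωB97M-V/def2-TZVP//B3LYP-D3(BJ)/def2-SVP in the gas phase. The blind forecast of -46.0 kcal/mol for the reaction energy in electronic energy between the separate, relaxed molecules of the two sides at ωB97M-V/def2-TZVP//B3LYP-D3(BJ)/def2-SVP in the gas phase turned out 13.8 kcal/mol too low.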